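`Cl[C:9]#[N+:6][O-:5].COc1ccc(C[C:2]#[CH:7])cc1>>COc1ccc(C[c:2]2[o:5][n:6][c:9](Cl)[cH:7]2)cc1`

`[CH:9]#[N+:6][O-:5].COc1ccc(C[C:2]#[CH:7])cc1>>COc1ccc(C[c:2]2[o:5][n:6][cH:9][cH:7]2)cc1`

Read from left to right, both reactions drawn here are of one class: each is a 1,3-dipolar cycloaddition of a nitrile oxide to an alkyne.

One change separates the two drawings: the atom on C9, the nitrile oxide carbon, is chlorine in the chloro member and hydrogen in the hydrogen member. Each nitrile oxide is a linear chain running C9, N6, O5, with a carbon-nitrogen triple bond, a formal plus charge on N6 and a formal minus charge on O5. The alkyne is one molecule in both reactions: a terminal triple bond between C7 and C2, with a hydrogen on C7. On C2 stands a methylene, which links to a benzene ring carrying a methoxy group para to that methylene.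

In both members, two new bonds form: C9-C7 and O5-C2. The drawing has no bond breaking outright. C9-N6 goes from a triple bond to a bond of the new ring, and C7-C2 does likewise.

The varied group stands directly on a reacting atom. C9 is one end of the new C9-C7 bond. Each product is a neutral isoxazole, a ring of five atoms running O5, N6, C9, C7, C2. In that ring, C2 carries the para-methoxybenzyl group and C7 keeps its hydrogen. C9 carries chlorine in the product of the chloro member and hydrogen in the product of the hydrogen member.

Every barrier below is an electronic energy at B3LYP-D3(BJ)/def2-SVP; either member's barrier starts from the separated molecules; a gap is called only where it is larger than 1.0 kcal/mol; the geometries come from the gas phase for both media.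

In the gas phase the barrier is 5.3 kcal/mol for the chloro member and 11.1 kcal/mol for the hydrogen member; between the two lies a gap of 5.8 kcal/mol, the chloro member being the lower.

In a conductor-like polarizable continuum model of toluene one finds a barrier of 6.3 kcal/mol for the chloro member and of 12.0 kcal/mol for the hydrogen member; between the two lies a gap of 5.7 kcal/mol, the chloro member being the lower.

The chloro member's barrier moves by +1.0 kcal/mol from the gas phase to the conductor-like model of toluene, the hydrogen member's by +0.9 kcal/mol; the gap, the hydrogen member's barrier less the chloro member's, goes from +5.8 kcal/mol to +5.7 kcal/mol: a move of 0.1 kcal/mol.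

Taking the counted pairs of the class together, 101 pairs of 82 reactions, the sizes of the moves have these medians: 1.1 kcal/mol for a barrier, 0.2 kcal/mol for a gap; for eight of ten gaps the move is 0.4 kcal/mol or less; of the 51 pairs whose gap is called in the gas phase, the order in the conductor-like model of toluene is the same in 46, the reverse in none and too close to call in 5; this pair is one of those counted.

Turning to a further pair of the class, the gap in the gas phase carries over to the conductor-like model of toluene as it is, within 0.4 kcal/mol in eight cases of ten; a barrier by itself moves by 1.1 kcal/mol in the median, at least twice as far as a gap (0.2 kcal/mol); these numbers leave aside how near the continuum model comes to the truth.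

This pair's own move of the gap, 0.1 kcal/mol, lies within the 0.4 kcal/mol that covers eight cases of ten; the order of the two holds, with the chloro member the lower in the gas phase as in the conductor-like model of toluene.

How often such an estimate holds was counted on some computed cases of the class; for further cases it may hold less often.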